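A: Read the groups off the drawing: `CO[C:2](=[CH2:6])/[CH:9]=[CH:7]/CCC/[CH:8]=[CH:3]/C>>CO[C:2]1=[CH:9][C@H:7]2CCC[C@@H:8]2[C@@H:3](C)[CH2:6]1`. C2 carries a methoxy group and is double-bonded to the methylene end C6. C2 also joins C9, which is double-bonded to C7. A chain of three methylene carbons links C7 to C8, and C8 is double-bonded to C3, which bears a methyl group.

B: What kind of step is that?

A: As drawn, from left to right, this step is an intramolecular Diels-Alder reaction.

B: Which bonds have to change?

A: Two bonds form, C6-C3 and C7-C8. C6-C2, C9-C7 and C3-C8 each drops to a single bond, and C2-C9 rises to a double bond. The drawn product has a six-membered ring fused to a five-membered ring.

B: What would one expect from the structures alone?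

A: The forecaster reasoned that the methoxy group on C2 would make the diene of C6, C2, C9 and C7 electron-rich, while the alkene with its methyl group would stay unactivated. It expected a barrier above that of a diene paired with an electron-poor alkene. The forecaster reasoned that the tether would hold C7 and C8 close, and that the methyl group on C3 would push electron density toward C8. It expected C7-C8 to develop first, with C6-C3 lagging behind. The forecaster concluded that both bonds would form in a single stage with no intermediate. It expected a central transition state, since the diene would be only moderately activated.

B: Then walk along the path. On what terms?

A: For the path, unless something else is named, barriers are counted from the minimum at the reactant end of the path and given in electronic energy, in the gas phase, at B3LYP-D3(BJ)/def2-SVP. The bond orders are of Wiberg's kind, in the IAO basis.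

B: Where does the transition state lie?

A: The transition state is reached at 46% of the stretch of the path in which the bonds change.

B: And how far have the forming bonds come there?

A: The blind forecast that the transition state would be central does not hold: the two forming bonds have made 38% of their change in bond order at the transition state, on average: by that measure (under 40% early, over 60% late) it is early; where it lies on the way, in per cent of the stretch, is another measure.

B: How high is that point?

A: The calculation has a 30.3 kcal/mol barrier at ωB97M-V/def2-TZVP//B3LYP-D3(BJ)/def2-SVP in the gas phase, in electronic energy, above the minimum at the reactant end of the path. Beside it stands a 25.4 kcal/mol barrier at B3LYP-D3(BJ)/def2-SVP in the gas phase, in electronic energy, above the minimum at the reactant end of the path. The blind forecast of 27.0 kcal/mol for the barrier in electronic energy above the minimum at the reactant end of the path at B3LYP-D3(BJ)/def2-SVP in the gas phase proved 1.6 kcal/mol too high, which counts as a hit.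

B: How many stages does the path have?

A: The blind forecast that the path would run in one stage holds: the path has a single stage. The bonds to watch are C6-C3 and C7-C8. 50% of the way along the stretch of the path in which the bonds change, the electronic energy at B3LYP-D3(BJ)/def2-SVP in the gas phase lies 25.1 kcal/mol above the minimum at the reactant end of the path; C6-C3 measures 2.21 Å (bond order 0.44), C7-C8 measures 2.13 Å (0.43).

B: Do those two bonds change together or one after the other?

A: The blind forecast that C7-C8 would change before C6-C3 along the path does not hold: along the path C6-C3 and C7-C8 change together. C6-C3 reaches half of its change at 54% of the stretch of the path in which the bonds change, and C7-C8 reaches half of its change at 54% of that stretch.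

B: What do C6-C3 and C7-C8 look like at the last point you have?

A: 99% of the way along the stretch of the path in which the bonds change, the electronic energy at B3LYP-D3(BJ)/def2-SVP in the gas phase lies 14.2 kcal/mol below the minimum at the reactant end of the path; C6-C3 measures 1.68 Å (bond order 0.94), C7-C8 measures 1.63 Å (0.93). From the point at 99% of that stretch the energy has 15.7 kcal/mol yet to fall to the minimum at the product end of the path. The step has a reaction energy of -29.9 kcal/mol at B3LYP-D3(BJ)/def2-SVP in the gas phase, in electronic energy, between the minima at the two ends of the path.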